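How far does the barrier of this step differ from one level of theory to another?

Let us take it slowly and start with the drawing itself: `CO[C:7](=[O:1])[N-:5][N+:8]#[C:9]c1ccccn1>>CO[c:7]1[o:1][c:9](-c2ccccn2)[n:8][n:5]1`. On the left, C9 carries the pyridine ring and is joined by a triple bond to N8, which has a formal positive charge. Beside N8 stands N5 with a formal negative charge, and N5 bears the methoxycarbonyl group, whose carbon is C7. That carbon holds the carbonyl oxygen O1 and a methoxy oxygen. Read along the chain: O1, C7, N5, N8, C9. On the right these five atoms make up a five-membered ring, with the pyridine ring still on C9 and the methoxy group still on C7. The one new bond is C9-O1.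

As drawn, from left to right, this step is a ring closure of an N-acyl nitrile imine to a 1,3,4-oxadiazole. The ring closes through the carbonyl oxygen of the alkoxycarbonyl group on nitrogen, not through that group's alkoxy oxygen.

Now to your question. The saddle point and the minima on both sides were optimised at B3LYP-D3(BJ)/def2-SVP, and every other level here is a single point on those structures. As the convention for all that comes, the level is B3LYP-D3(BJ)/def2-SVP in the gas phase, the energies are given in electronic energy and a barrier is counted from the reactant at its lowest located minimum, unless something else is named. Two things are open. What does going to each other level do to the barrier, and what height stands at each level? And how does the reaction energy read at each?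

We take the shifts before the barriers. Begin with the two levels that share one basis set. Going from B3LYP-D3(BJ)/def2-SVP to B3LYP/6-31G(d)//B3LYP-D3(BJ)/def2-SVP, in electronic energy in the gas phase, moves the barrier, counted from the reactant at its lowest located minimum, by 0.3 kcal/mol: the two values count as about the same. Going from B3LYP-D3(BJ)/def2-SVP to B3LYP-D3(BJ)/6-31G(d)//B3LYP-D3(BJ)/def2-SVP, in electronic energy in the gas phase, lowers the barrier, counted from the reactant at its lowest located minimum, by 1.8 kcal/mol. A further basis set comes next, under the functional of the geometry. Going from B3LYP-D3(BJ)/def2-SVP to B3LYP-D3(BJ)/def2-TZVP//B3LYP-D3(BJ)/def2-SVP, in electronic energy in the gas phase, moves the barrier, counted from the reactant at its lowest located minimum, by 0.2 kcal/mol: the two values count as about the same. Then come two other functionals on that same basis set. Going from B3LYP-D3(BJ)/def2-SVP to M06-2X/def2-TZVP//B3LYP-D3(BJ)/def2-SVP, in electronic energy in the gas phase, raises the barrier, counted from the reactant at its lowest located minimum, by 2.0 kcal/mol. Going from B3LYP-D3(BJ)/def2-SVP to PBE0-D3(BJ)/def2-TZVP//B3LYP-D3(BJ)/def2-SVP, in electronic energy in the gas phase, moves the barrier, counted from the reactant at its lowest located minimum, by 0.2 kcal/mol: the two values count as about the same.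

What height does each level give, then, taken in the same order with the geometry's own level at the head? One set of structures, the saddle point and the minima on both sides as optimised at B3LYP-D3(BJ)/def2-SVP, gives a barrier in electronic energy above the reactant at its lowest located minimum in the gas phase of 11.6 kcal/mol at B3LYP-D3(BJ)/def2-SVP, 11.3 kcal/mol at B3LYP/6-31G(d), 9.8 kcal/mol at B3LYP-D3(BJ)/6-31G(d), 11.8 kcal/mol at B3LYP-D3(BJ)/def2-TZVP, 13.6 kcal/mol at M06-2X/def2-TZVP and 11.8 kcal/mol at PBE0-D3(BJ)/def2-TZVP.

Now the reaction energies, in that same order. The geometry's own level comes with a reaction energy of -22.2 kcal/mol between the reactant and the product, each at its lowest located minimum, in electronic energy at B3LYP-D3(BJ)/def2-SVP in the gas phase. The two levels that share one basis set come with a reaction energy of -24.5 kcal/mol between the reactant and the product, each at its lowest located minimum, in electronic energy at B3LYP/6-31G(d)//B3LYP-D3(BJ)/def2-SVP in the gas phase and with a reaction energy of -25.4 kcal/mol between the reactant and the product, each at its lowest located minimum, in electronic energy at B3LYP-D3(BJ)/6-31G(d)//B3LYP-D3(BJ)/def2-SVP in the gas phase. The further basis set brings a reaction energy of -21.1 kcal/mol between the reactant and the product, each at its lowest located minimum, in electronic energy at B3LYP-D3(BJ)/def2-TZVP//B3LYP-D3(BJ)/def2-SVP in the gas phase. The two other functionals bring a reaction energy of -28.2 kcal/mol between the reactant and the product, each at its lowest located minimum, in electronic energy at M06-2X/def2-TZVP//B3LYP-D3(BJ)/def2-SVP in the gas phase and a reaction energy of -27.1 kcal/mol between the reactant and the product, each at its lowest located minimum, in electronic energy at PBE0-D3(BJ)/def2-TZVP//B3LYP-D3(BJ)/def2-SVP in the gas phase.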